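`O=c1o[cH:9][cH:2][cH:7][c:3]1F.O=[N+]([O-])c1ccc([C:8]#[CH:4])cc1>>O=C1O[C@@H:9]2[CH:2]=[CH:7][C@@:3]1(F)[C:8](c1ccc([N+](=O)[O-])cc1)=[CH:4]2`

`O=c1o[cH:9][cH:2][cH:7][c:3]1Cl.O=[N+]([O-])c1ccc([C:8]#[CH:4])cc1>>O=C1O[C@@H:9]2[CH:2]=[CH:7][C@@:3]1(Cl)[C:8](c1ccc([N+](=O)[O-])cc1)=[CH:4]2`

The two reactions shown share their class: either one, taken from left to right as drawn, is a Diels-Alder reaction of a 2-pyrone with an alkyne.

Fluorine in the fluoro member, chlorine in the chloro member: that single change separates the two structures. The left-hand side of each reaction holds two molecules. One is the pyrone, whose ring contains a carbonyl carbon, a ring oxygen and the four carbons C3, C7, C2 and C9; C3 bears the varied group and is bonded to the carbonyl carbon, and C9 is bonded to the ring oxygen. The other, common to both members, is an alkyne with a hydrogen on C4 and a para-nitrophenyl ring on C8. The right-hand side of each reaction holds one bicyclic lactone. Its bridgehead atoms C3 and C9 are linked by three bridges: C7 and C2, then C8 and C4, then the carbonyl carbon and the ring oxygen. Two bonds are new, C3-C8 and C9-C4, and no bond is gone. C3-C7 drops to a single bond, as does C2-C9. C7-C2 rises to a double bond. C8-C4, triple on the left-hand side, is double on the right-hand side. The varied group stands on C3 on both sides, directly on an atom whose bonds change: on the left-hand side C3 is a ring carbon of the pyrone, and on the right-hand side it is the bridgehead that carries the new bond C3-C8.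

Gas phase and electronic energy are common to the four reaction energies; two reaction energies within 1.0 kcal/mol of each other are too close to call; otherwise the more negative one is named as the lower; right-hand side less left-hand side, taken between the separate, relaxed molecules of the two sides: that is either member's reaction energy; at neither level is a structure relaxed again: reactants and products stand as optimised at B3LYP-D3(BJ)/def2-SVP.

Taken at M06-2X/def2-TZVP, the reaction energy is -34.4 kcal/mol in the fluoro member's case and -30.8 kcal/mol in the chloro member's, so that the fluoro member lies 3.6 kcal/mol lower.

At ωB97M-V/def2-TZVP the reaction energy of the fluoro member is -39.5 kcal/mol and that of the chloro member -36.6 kcal/mol; the fluoro member's reaction energy is the lower of the two, by 2.9 kcal/mol.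

Run the chloro member's reaction forwards and the fluoro member's backwards, on paper: the energy of that exchange is the chloro member's reaction energy less the fluoro member's.

From M06-2X/def2-TZVP to ωB97M-V/def2-TZVP, -5.1 kcal/mol is the shift of the fluoro member's reaction energy and -5.8 kcal/mol that of the chloro member's; the difference was +3.6 kcal/mol and becomes +2.9 kcal/mol: a change of 0.7 kcal/mol.

Within the class (533 counted pairs from 315 reactions), by size, reaction energies shift by 4.8 kcal/mol in the median and differences change by 0.5 kcal/mol; eight in ten differences change by no more than 0.8 kcal/mol; of 421 pairs with a lower member at M06-2X/def2-TZVP, that member is still the lower at ωB97M-V/def2-TZVP in 389, the other one in none, and the call is too close in 32; that count includes this pair.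

If the pair is a new one of this class, carry the difference at M06-2X/def2-TZVP over unchanged; eight times out of ten the difference at ωB97M-V/def2-TZVP lies within 0.8 kcal/mol of that; in 389 of the 421 ranked pairs the lower member stays the same; for a single reaction energy the median shift is 4.8 kcal/mol, two times the difference's 0.5 kcal/mol or more; agreement between the two settings is counted; the accuracy of either level is a separate matter.

The rule, applied to this pair, misses by 0.7 kcal/mol, within the 0.8 kcal/mol allowed; the fluoro member stays the lower member, at M06-2X/def2-TZVP and at ωB97M-V/def2-TZVP.

How often such an estimate holds was counted on some computed cases of the class; for further cases it may hold less often.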